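`O=[N+]([O-])c1cccc([C:11](=[CH:7]/[CH:2]=[CH2:3])/[CH:4]=[CH:1]\[CH3:9])c1`

A: Start with the drawn triene, `C=C/C=C(\C=C/C)c1cccc([N+](=O)[O-])c1`. C11 carries the nitrophenyl group and stands between C7 and C4. C4 is double-bonded to C1, and C1 carries the methyl carbon C9. C7 is double-bonded to C11 and carries a vinyl group, whose far end is C3.

B: Where can a hydrogen from that methyl carbon go?

A: Two places. On the one-five hydrogen shift to E-alkene path, H9-C9 breaks and H9-C7 forms. The labelled step is `C=C/[CH:7]=[C:11](c1cccc([N+](=O)[O-])c1)\[CH:4]=[CH:1]/[CH3:9]>>C=C[CH2:7]/[C:11](c1cccc([N+](=O)[O-])c1)=[CH:4]\[CH:1]=[CH2:9]`. On the one-seven hydrogen shift to EZ-alkenes path, H9-C9 breaks as well and H9-C3 forms. The labelled step is `O=[N+]([O-])c1cccc([C:11](=[CH:7]/[CH:2]=[CH2:3])/[CH:4]=[CH:1]\[CH3:9])c1>>O=[N+]([O-])c1cccc([C:11](/[CH:7]=[CH:2]\[CH3:3])=[CH:4]/[CH:1]=[CH2:9])c1`.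

B: So both paths break H9-C9 and differ in the carbon that receives H9. What happens to the carbon chain?

A: On both paths C9-C1 and C4-C11 rise to double bonds, while C1-C4 and C11-C7 drop to single bonds. On the one-seven path C7-C2 also rises to a double bond and C2-C3 drops to a single bond. Its product, `C=C/C=C(\C=C/C)c1cccc([N+](=O)[O-])c1`, has the same drawn structure as the reactant.

B: What would one expect from these structures alone?

A: The forecaster reasoned that the one-five shift would hold the hydrogen on one face of the carbon chain. It expected a tight saddle with a distorted skeleton there. The forecaster argued that a flexible triene could twist into a helix for the one-seven shift and that this would leave the carbon pi system less distorted. The forecaster argued that the one-seven product would keep the full conjugated triene and, mistakenly, that this would add a thermodynamic drive, though a shift that gives back the same molecule has none. The forecaster expected that the one-seven hydrogen shift to EZ-alkenes path would have the lower barrier. It guessed a figure for the gap as well.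

B: Now the energies, please.

A: What follows is electronic energy at ωB97M-V/def2-TZVP on geometries from B3LYP-D3(BJ)/def2-SVP in the gas phase wherever nothing else is named, with each barrier counted from the reactant at its lowest located minimum. As for the two barriers, the blind forecast that the one-seven hydrogen shift to EZ-alkenes path would have the lower barrier holds: the barrier in electronic energy above the reactant at its lowest located minimum at ωB97M-V/def2-TZVP//B3LYP-D3(BJ)/def2-SVP in the gas phase on the one-seven hydrogen shift to EZ-alkenes path, 27.3 kcal/mol, is lower than that on the one-five hydrogen shift to E-alkene path, 40.6 kcal/mol. The blind forecast of 8.0 kcal/mol for the gap by which the one-seven hydrogen shift to EZ-alkenes path would lie below the other, both barriers taken in electronic energy above the reactant at its lowest located minimum at ωB97M-V/def2-TZVP//B3LYP-D3(BJ)/def2-SVP in the gas phase, came out 5.3 kcal/mol too small.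

B: What do the transition states look like? Start with the one-seven path.

A: Bond orders are Wiberg bond orders in the IAO basis, at B3LYP-D3(BJ)/def2-SVP. The saddle point of that path shows lengths of 1.37 Å for H9-C3 and 1.37 Å for H9-C9 at the transition state of the one-seven hydrogen shift to EZ-alkenes path. H9-C3 has made 48% of its change in bond order, and H9-C9 has made 52% of its change in bond order. Put as a sequence, H9-C9 and H9-C3 are about equally far along at the transition state of the one-seven hydrogen shift to EZ-alkenes path.

B: And the one-five path?

A: There the saddle point has lengths of 1.46 Å for H9-C7 and 1.41 Å for H9-C9 at the transition state of the one-five hydrogen shift to E-alkene path. H9-C7 has made 47% of its change in bond order, and H9-C9 has made 51% of its change in bond order. In the same terms, H9-C9 and H9-C7 are about equally far along at the transition state of the one-five hydrogen shift to E-alkene path.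

B: Where does that leave the two paths?

A: The one-seven hydrogen shift to EZ-alkenes path is favoured over the one-five hydrogen shift to E-alkene path, of the paths computed. In numbers, the barrier in electronic energy above the reactant at its lowest located minimum at ωB97M-V/def2-TZVP//B3LYP-D3(BJ)/def2-SVP in the gas phase of the one-five hydrogen shift to E-alkene path lies 13.3 kcal/mol above that of the one-seven hydrogen shift to EZ-alkenes path.

B: How do the two saddle points compare on the bond they share?

A: In length, H9-C9 at the transition state of the one-five hydrogen shift to E-alkene path, 1.41 Å, is longer than that bond at the transition state of the one-seven hydrogen shift to EZ-alkenes path, 1.37 Å. In bond order, the share of its change in bond order that H9-C9 has made at the transition state of the one-seven hydrogen shift to EZ-alkenes path, 52%, and that at the transition state of the one-five hydrogen shift to E-alkene path, 51%, are about the same. Within the one-five saddle point itself, H9-C7 at the transition state of the one-five hydrogen shift to E-alkene path, 1.46 Å, is longer than H9-C9, 1.41 Å. Along each reaction coordinate, the transition state is central in both paths.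

B: And the two ends of each reaction?

A: On that count, the reaction energy in electronic energy between the separate, relaxed molecules of the two sides at ωB97M-V/def2-TZVP//B3LYP-D3(BJ)/def2-SVP in the gas phase on the one-five hydrogen shift to E-alkene path, 3.8 kcal/mol, is higher than that on the one-seven hydrogen shift to EZ-alkenes path, 0.0 kcal/mol.

B: Is there a second pair of barriers to set beside these?

A: The barrier in electronic energy above the reactant at its lowest located minimum at B3LYP-D3(BJ)/def2-SVP in the gas phase on the one-five hydrogen shift to E-alkene path, 37.8 kcal/mol, is higher than that on the one-seven hydrogen shift to EZ-alkenes path, 21.0 kcal/mol.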